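I start with the drawing: `Br/[CH:3]=[CH:2]/[CH:7]=[CH2:9].CC(=O)OC[CH:8]=[O:1]>>CC(=O)OC[C@@H:8]1[C@@H:3](Br)[CH:2]=[CH:7][CH2:9][O:1]1`. A bromine sits on C3, at one end of the diene chain. C9, at the other end, is a bare methylene end. C8 is the aldehyde carbon and carries the acetoxymethyl group. O1 is its oxygen. I pair the ends now: C3-C8 forms and C9-O1 forms. The new ring has six atoms, with O1 in it. C3-C2 drops to a single bond. C7-C9 drops to a single bond. C8-O1 drops to a single bond. C2-C7 rises to a double bond. This path is the exo one, with acetoxymethyl as the reference group. As drawn, from left to right, this step is a hetero-Diels-Alder reaction of a diene with a heterodienophile.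

What should the structures alone promise? The forecaster reasoned that the carbonyl pi bond was strong and polar. The forecaster judged the aldehyde only weakly activated by its acetoxymethyl group. The bromine on C3 should do nothing to help the bond to C8. The forecaster inferred a barrier of its own above the separated molecules. The forecaster reasoned that two pi bonds would be traded for two single bonds. Losing the carbonyl pi bond should make the step less downhill than an all-carbon cycloaddition. The forecaster concluded that energy would be released, counted from the separated molecules.

Now I fix my terms: unless the sentence names something else, read every energy as electronic energy at ωB97M-V/def2-TZVP on geometries from B3LYP-D3(BJ)/def2-SVP in the gas phase and every barrier as measured from the separated molecules. The calculation gives a barrier of 25.7 kcal/mol at ωB97M-V/def2-TZVP//B3LYP-D3(BJ)/def2-SVP in the gas phase, in electronic energy, above the separated molecules. The blind forecast of 27.0 kcal/mol for the barrier in electronic energy above the separated molecules at ωB97M-V/def2-TZVP//B3LYP-D3(BJ)/def2-SVP in the gas phase lies 1.3 kcal/mol over the calculated value and counts as a hit.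

I move my zero. The complex of the two partners is a second starting point. Next I take a barrier of 29.2 kcal/mol at ωB97M-V/def2-TZVP//B3LYP-D3(BJ)/def2-SVP in the gas phase, in electronic energy, above the complex of the two partners. Counted from the complex of the two partners the barrier in electronic energy at B3LYP-D3(BJ)/def2-SVP in the gas phase is 5.9 kcal/mol higher than counted from the separated molecules. Keep basis-set superposition in mind: with a double-zeta basis, partners that sit close use each other's basis functions, so the complex and the saddle point both come out a few kcal/mol too low relative to the separated molecules.

Now I change the method and keep the structures. Keeping the structures of the saddle point and of the minima on both sides as B3LYP-D3(BJ)/def2-SVP gave them, the barrier in electronic energy above the separated molecules in the gas phase is 19.0 kcal/mol at B3LYP-D3(BJ)/def2-SVP, 18.1 kcal/mol at B3LYP-D3(BJ)/6-31G(d), 25.5 kcal/mol at M06-2X/def2-TZVP, 21.3 kcal/mol at PBE0-D3(BJ)/def2-TZVP and 25.7 kcal/mol at ωB97M-V/def2-TZVP. I take the shifts one at a time. From B3LYP-D3(BJ)/def2-SVP to B3LYP-D3(BJ)/6-31G(d)//B3LYP-D3(BJ)/def2-SVP the barrier, counted from the separated molecules, moves by 0.9 kcal/mol: the two values count as about the same; both barriers are in electronic energy in the gas phase. Then from B3LYP-D3(BJ)/def2-SVP to M06-2X/def2-TZVP//B3LYP-D3(BJ)/def2-SVP the barrier, counted from the separated molecules, rises by 6.5 kcal/mol; both barriers are in electronic energy in the gas phase. Then from B3LYP-D3(BJ)/def2-SVP to PBE0-D3(BJ)/def2-TZVP//B3LYP-D3(BJ)/def2-SVP the barrier, counted from the separated molecules, rises by 2.3 kcal/mol; both barriers are in electronic energy in the gas phase.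

I finish with where the step leads. The path has a reaction energy of -24.2 kcal/mol at ωB97M-V/def2-TZVP//B3LYP-D3(BJ)/def2-SVP in the gas phase, in electronic energy, between the minima at the two ends of the path. The same path has a reaction energy of -21.8 kcal/mol at B3LYP-D3(BJ)/def2-SVP in the gas phase, in electronic energy, between the minima at the two ends of the path. The step has a reaction energy of -29.2 kcal/mol at ωB97M-V/def2-TZVP//B3LYP-D3(BJ)/def2-SVP in the gas phase, in electronic energy, between the separate, relaxed molecules of the two sides. The blind forecast of -19.0 kcal/mol for the reaction energy in electronic energy between the separate, relaxed molecules of the two sides at ωB97M-V/def2-TZVP//B3LYP-D3(BJ)/def2-SVP in the gas phase lies 10.2 kcal/mol over the calculated value.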